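`CC[C@@:8]1(c2cc(F)cc(F)c2)[CH2:6][C:7](=O)[O:1]1>>CC[C:8](c1cc(F)cc(F)c1)=[O:1].O=[C:7]=[CH2:6]`

`CC[C@:8]1(c2ccccc2F)[CH2:6][C:7](=O)[O:1]1>>CC[C:8](c1ccccc1F)=[O:1].O=[C:7]=[CH2:6]`

One class holds both reactions shown: taken from left to right as drawn, either one is a [2+2] cycloreversion of a beta-lactone to a ketene and a carbonyl compound.

A single group separates the two structures: the 3,5-difluorophenyl member bears a 3,5-difluorophenyl group on C8, and the 2-fluorophenyl member bears a 2-fluorophenyl group on that atom. In each member the left-hand side is one molecule, a beta-lactone with a four-membered ring. The ring runs through C8, C6, C7 and O1; C7 also holds an exocyclic carbonyl oxygen, and C8 holds an ethyl group beside the aryl group. The right-hand side of each member is two molecules: an aryl ethyl ketone, built on C8 and O1, and ketene, built on C6 and C7 with the exocyclic oxygen on C7.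

The bond changes are common to both members. C6-C8 is lost and O1-C7 breaks. C6-C7 rises to a double bond, and C8-O1 rises to a double bond.

The aryl group stands directly on an atom whose bonds change, on each side: on the left on C8 as a member of the lactone ring, on the right on C8 as the carbonyl carbon of the ketone. The fluorine atoms stand on the aryl ring, away from C8. The 3,5-difluorophenyl member has two of them, each on a ring carbon two positions from the carbon bonded to C8; the 2-fluorophenyl member has one, on the ring carbon adjacent to the carbon bonded to C8.

Structures are not part of the comparison: reactants and products are the gas-phase ones in both media; lower means further towards the negative; at 1.0 kcal/mol or less apart, two reaction energies are too close to call; right-hand side less left-hand side, taken between the separate, relaxed molecules of the two sides: that is either member's reaction energy; what is compared throughout is the electronic reaction energy at B3LYP-D3(BJ)/def2-SVP.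

In the gas phase, 26.3 kcal/mol is computed as the reaction energy of the 3,5-difluorophenyl member, 27.5 kcal/mol as that of the 2-fluorophenyl member; the difference comes to 1.2 kcal/mol, and the lower value belongs to the 3,5-difluorophenyl member.

The reaction energies in a conductor-like polarizable continuum model of acetonitrile are 26.5 kcal/mol (the 3,5-difluorophenyl member) and 27.4 kcal/mol (the 2-fluorophenyl member), 0.9 kcal/mol from each other: no lower member is named.

The difference, the 2-fluorophenyl member's reaction energy less the 3,5-difluorophenyl member's, is itself a reaction energy: that of a formal exchange, the 2-fluorophenyl member's reaction run forwards and the 3,5-difluorophenyl member's run backwards.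

The 3,5-difluorophenyl member's reaction energy shifts by +0.2 kcal/mol between the gas phase and the conductor-like model of acetonitrile; the 2-fluorophenyl member's shifts by -0.1 kcal/mol; the difference was +1.2 kcal/mol and becomes +0.9 kcal/mol: a change of 0.3 kcal/mol.

For this class the count runs over 170 pairs, which draw on 138 reactions: by size, reaction energies shift by 0.4 kcal/mol in the median and differences change by 0.5 kcal/mol; eight in ten differences change by no more than 1.0 kcal/mol; a lower member is named in the gas phase in 136 pairs; in the conductor-like model of acetonitrile that member stays lower in 129, gives way in none, and the call is too close in 7; this pair was itself counted.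

For one more pair from the class, the difference in the conductor-like model of acetonitrile can be put equal to the one in the gas phase, a rule that is off by 1.0 kcal/mol or less eight times out of ten; the lower member stays the lower in 129 of 136 pairs that can be ranked; here the difference is no steadier than a single reaction energy, whose median shift is 0.4 kcal/mol against 0.5 kcal/mol; the 1.0 kcal/mol reflects how the differences scatter, not how accurate the continuum model is.

This pair's own difference changes by 0.3 kcal/mol between the two settings, within the rule's 1.0 kcal/mol; the 3,5-difluorophenyl member lies lower in the gas phase, while in the conductor-like model of acetonitrile no lower member can be named.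

How often such an estimate holds was counted on some computed cases of the class; for further cases it may hold less often.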